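`O=S(=O)(c1ccccc1)[N:6]=[N+:1]=[N-:7].C/[CH:4]=[CH:2]\CC#N>>C[C@@H:4]1[N:7]=[N:1][N:6](S(=O)(=O)c2ccccc2)[C@@H:2]1CC#N`

`O=S(=O)(c1ccccc1)[N:6]=[N+:1]=[N-:7].C/[CH:4]=[CH:2]\[N+](=O)[O-]>>C[C@H:4]1[N:7]=[N:1][N:6](S(=O)(=O)c2ccccc2)[C@H:2]1[N+](=O)[O-]`

Read from left to right, both reactions drawn here are of one class: each is a 1,3-dipolar cycloaddition of an azide to an alkene.

The azide is the same in both reactions: benzenesulfonyl azide, a phenyl ring on a sulfur with two oxygens, and that sulfur tied to the nitrogen chain N6, N1, N7, with N1 in the middle and N7 at the free end. Much of the alkene is the same as well: in both partners the double bond runs between C2 and C4, C4 carries a methyl group, and the two substituents on the double bond are drawn cis.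

I read both drawings the same way. Each end nitrogen of the azide picks up one alkene carbon, so two new bonds form, N6-C2 and N7-C4. C2-C4 drops to a single bond, and N6-N1 drops to a single bond. Nothing leaves either molecule, and every atom of the two partners ends up in one product.

The one change sits on C2. In the cyanomethyl member, C2 carries a methylene group that bears a cyano group. In the nitro member, C2 carries a nitro group, bonded through its nitrogen. In both, the varied group stands directly on a carbon that gains a new bond, the one to N6.

Each product is a triazoline, a ring of five atoms: N6, N1, N7, C4 and C2. The phenylsulfonyl group stays on N6, a double bond joins N1 and N7, and the methyl group stays on C4. C2 keeps the cyanomethyl group in the cyanomethyl member's product and the nitro group in the nitro member's.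

For either member a barrier is the height above the separated molecules; no structure is optimised anew for the other kind of energy: geometries and harmonic frequencies are those of B3LYP-D3(BJ)/def2-SVP; the numbers compared are barriers at B3LYP-D3(BJ)/def2-SVP in the gas phase; a gap is called only where it is larger than 1.0 kcal/mol; the free energies are for 298.15 K, each molecule taken as an ideal gas at 1 atm; at the saddle point the two molecules move as one: of two molecules' translation and rotation only one molecule's is left, and the free energy counts that loss where the electronic energy does not.

In electronic energy the barrier is 9.9 kcal/mol for the cyanomethyl member and 14.1 kcal/mol for the nitro member: the cyanomethyl member has the lower one, by 4.2 kcal/mol.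

The barriers in free energy are 24.8 kcal/mol for the cyanomethyl member and 29.3 kcal/mol for the nitro member; the gap is 4.5 kcal/mol, and the lower barrier is the cyanomethyl member's.

Going from electronic energy to free energy, the barrier of the cyanomethyl member moves by +14.9 kcal/mol, that of the nitro member by +15.2 kcal/mol; with its sign, as the nitro member's barrier less the cyanomethyl member's, the gap reads +4.2 kcal/mol and then +4.5 kcal/mol: a move of 0.3 kcal/mol.

Across 490 counted pairs of 505 reactions in this class, barriers move by 13.8 kcal/mol in the median, gaps by 0.5 kcal/mol, each taken without its sign; in eight of ten pairs the gap moves by 1.0 kcal/mol at most; among the 278 pairs with a called gap in electronic energy the order is the same in free energy for 222, the other way round for none and too close to call for 56; this pair is one of those counted.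

As for a further pair of this class, the gap in electronic energy stands for the gap in free energy, give or take 1.0 kcal/mol in eight cases of ten; a single barrier is another matter: its median move, 13.8 kcal/mol, is at least twice the gap's, 0.5 kcal/mol; how true the harmonic treatment is lies outside these numbers.

For this pair the gap's move is 0.3 kcal/mol: within the 1.0 kcal/mol of eight in ten; and the order stands: the lower barrier is the cyanomethyl member's in electronic energy and in free energy.

How often such an estimate holds was counted on some computed cases of the class; for further cases it may hold less often.

B3LYP-D3(BJ)/def2-SVP puts the electronic barriers too low: on the same geometries ωB97M-V/def2-TZVP gives 18.2 kcal/mol for the cyanomethyl member and 21.7 kcal/mol for the nitro member.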